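I start with the bonds, and I read them off this step: `COc1ccccc1[C:6]#[N+:8][C-:3](C)[CH:5]=[CH2:1]>>COc1ccccc1[C:6]1=[N:8][C:3](C)=[CH:5][CH2:1]1`. One bond has to be made: C6-C1. As drawn, no bond has to be broken outright. C1 is the methylene end of the C5-C1 double bond. C6 is the carbon of the C6-N8 triple bond. The chain runs C1, C5, C3, N8, C6, and C6-C1 closes it. The product `COc1ccccc1C1=NC(C)=CC1` holds a ring of five atoms. I note that and move on.

Now the rest of the drawing. C5-C1 drops to a single bond. C3-C5 rises to a double bond. C6-N8 is drawn triple in the reactant and double in the product. In `[CH2:1]=[CH:5][C-:3](C)[N+:8]#[C:6]c1ccccc1OC`, N8 carries a plus charge and C3 a minus charge. The drawn product carries neither. C3 keeps its methyl group throughout. That is the shared core, and all six members have it as drawn.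

What differs? One thing: the group on C6. In every member it is a phenyl ring, so the varied part stands directly on one of the two atoms of the new bond. I sort the members by what sits on that ring.

Three of them carry one methoxy group. In `[CH2:1]=[CH:5][C-:3](C)[N+:8]#[C:6]c1ccccc1OC`, already drawn above, it sits at the ring carbon next to the one bound to C6. In `[CH2:1]=[CH:5][C-:3](C)[N+:8]#[C:6]c1cccc(OC)c1` it sits one carbon further round. In `[CH2:1]=[CH:5][C-:3](C)[N+:8]#[C:6]c1ccc(OC)cc1` it sits opposite the carbon bound to C6. Two members carry a carbonyl group at that opposite place: `C=C[C-](C)[N+]#Cc1ccc(C(C)=O)cc1` has an acetyl group and `C=C[C-](C)[N+]#Cc1ccc(C(=O)OC)cc1` a methoxycarbonyl group. The remaining member, `C=C[C-](C)[N+]#Cc1c(F)c(F)c(F)c(F)c1F`, has five fluorine atoms, one on every free ring position.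

I can cut the set a second way. The 2-methoxyphenyl and pentafluorophenyl members both have a group next to the ring carbon bound to C6. The other four have hydrogen there.

That gives me my questions. How high is the climb to the transition state in each member? Does the place of the methoxy group matter? Do the two carbonyl members stand side by side? Do the two members with a group next to the carbon on C6 stand apart from the rest?

I need energies now. The level is ωB97M-V/def2-TZVP//B3LYP-D3(BJ)/def2-SVP in the gas phase, the energies are given in electronic energy and a barrier is counted from the reactant at its lowest located minimum, unless something else is named.

So, the climb. In rising order of the barrier in electronic energy above the reactant at its lowest located minimum at ωB97M-V/def2-TZVP//B3LYP-D3(BJ)/def2-SVP in the gas phase: the 4-methoxyphenyl member, 8.8 kcal/mol, and the 4-(methoxycarbonyl)phenyl member, 9.1 kcal/mol, and the 4-acetylphenyl member, 9.1 kcal/mol, and the 3-methoxyphenyl member, 9.3 kcal/mol, and the pentafluorophenyl member, 9.7 kcal/mol, about the same; the 2-methoxyphenyl member, 10.9 kcal/mol. That leaves a range of 2.1 kcal/mol between the lowest and the highest value of the barrier in electronic energy above the reactant at its lowest located minimum at ωB97M-V/def2-TZVP//B3LYP-D3(BJ)/def2-SVP in the gas phase in the series.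

I take one further quantity at a time. What is the reaction energy of each member, from the open chain to the ring? In rising order of the reaction energy in electronic energy between the reactant and the product, each at its lowest located minimum at ωB97M-V/def2-TZVP//B3LYP-D3(BJ)/def2-SVP in the gas phase: the 3-methoxyphenyl member, -53.3 kcal/mol, and the 4-acetylphenyl member, -53.2 kcal/mol, and the 4-(methoxycarbonyl)phenyl member, -53.1 kcal/mol, about the same; the 4-methoxyphenyl member, -51.8 kcal/mol, and the 2-methoxyphenyl member, -51.4 kcal/mol, about the same; the pentafluorophenyl member, -50.0 kcal/mol.

Next I go to the transition state itself. The bond orders are of Wiberg's kind, in the IAO basis and the charges are IAO charges, at B3LYP-D3(BJ)/def2-SVP. Where on the path does it lie? The transition state is early in all six members.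

How far has the new bond come, member by member? I begin with the methoxy group in its three places. C6-C1 has covered 24% of the way to its product bond order at the transition state of the 2-methoxyphenyl member, C6-C1 has covered 24% of the way to its product bond order at the transition state of the 3-methoxyphenyl member and C6-C1 has covered 25% of the way to its product bond order at the transition state of the 4-methoxyphenyl member. Now the two carbonyl members and the five fluorine atoms. C6-C1 has covered 24% of the way to its product bond order at the transition state of the 4-acetylphenyl member, C6-C1 has covered 24% of the way to its product bond order at the transition state of the 4-(methoxycarbonyl)phenyl member and C6-C1 has covered 25% of the way to its product bond order at the transition state of the pentafluorophenyl member.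

The varied group stands on C6. The next thing to ask about is the charge on that atom at the saddle point. For the two members with a group next to the ring carbon bound to C6, I find 0.03 e on C6 at the transition state of the 2-methoxyphenyl member and 0.00 e on C6 at the transition state of the pentafluorophenyl member. For the methoxy group at its other two places, the optimised structures carry 0.02 e on C6 at the transition state of the 3-methoxyphenyl member and 0.01 e on C6 at the transition state of the 4-methoxyphenyl member. The carbonyl pair has 0.03 e on C6 at the transition state of the 4-acetylphenyl member and 0.03 e on C6 at the transition state of the 4-(methoxycarbonyl)phenyl member.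

C1 is the other end of the new bond, and it is the methylene carbon. What charge does it carry at the same point? I keep the same grouping. The two members with a group next to the ring carbon bound to C6 have -0.31 e on C1 at the transition state of the 2-methoxyphenyl member and -0.31 e on C1 at the transition state of the pentafluorophenyl member. The methoxy group at its other two places gives -0.32 e on C1 at the transition state of the 3-methoxyphenyl member and -0.32 e on C1 at the transition state of the 4-methoxyphenyl member. The carbonyl pair has -0.32 e on C1 at the transition state of the 4-acetylphenyl member and -0.32 e on C1 at the transition state of the 4-(methoxycarbonyl)phenyl member.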